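`CC(=O)[N-:1]/[N+:3](C)=[N:8]/C.C/[CH:4]=[CH:6]/OC(F)(F)F>>CC(=O)[N:1]1[N:3](C)[N:8](C)[C@H:4](C)[C@H:6]1OC(F)(F)F`

`CC(=O)[N-:1]/[N+:3](C)=[N:8]/C.C/[CH:4]=[CH:6]/C>>CC(=O)[N:1]1[N:3](C)[N:8](C)[C@@H:4](C)[C@@H:6]1C`

The two reactions shown share their class: either one, taken from left to right as drawn, is a 1,3-dipolar cycloaddition of an azimine to an alkene.

The trifluoromethoxy member and the methyl member start from the same azimine on the left-hand side: an acetyl group on N1, which carries the formal negative charge; a methyl group on N3, which carries the formal positive charge; a methyl group on N8; and a double bond between N3 and N8. Each alkene partner has a double bond between C4 and C6 and a methyl group on C4. The right-hand side of each reaction is a single molecule, a saturated ring of five atoms running N1, N3, N8, C4, C6 and back to N1. This ring has two new bonds, N8-C4 and N1-C6, the same two in both members. N8-N3 drops to a single bond, C4-C6 drops to a single bond, and the formal charges on N1 and N3 are gone. The one group that is changed stands on C6. In the trifluoromethoxy member it is the trifluoromethoxy group, joined to C6 through its oxygen; in the methyl member it is a methyl group. On the left-hand side, C6 is an alkene carbon; on the right-hand side, it is a ring carbon holding the new bond to N1. On both sides, the group stands directly on this atom whose bonds change.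

The level B3LYP-D3(BJ)/def2-SVP and electronic energy are common to the four reaction energies; one definition serves both members: right-hand side less left-hand side, taken between the separate, relaxed molecules of the two sides; the same structures, those optimised in the gas phase, are used in both media; reaction energies are ranked with their signs, the more negative being the lower, and not ranked at 1.0 kcal/mol or less apart.

In the gas phase the reaction energy of the trifluoromethoxy member is -51.5 kcal/mol and that of the methyl member -45.5 kcal/mol; the two differ by 6.0 kcal/mol, with the trifluoromethoxy member the lower.

The trifluoromethoxy member's reaction energy in a conductor-like polarizable continuum model of acetonitrile amounts to -46.2 kcal/mol, the methyl member's to -40.8 kcal/mol; the difference comes to 5.4 kcal/mol, and the lower value belongs to the trifluoromethoxy member.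

Run the methyl member's reaction forwards and the trifluoromethoxy member's backwards, on paper: the energy of that exchange is the methyl member's reaction energy less the trifluoromethoxy member's.

The trifluoromethoxy member's reaction energy shifts by +5.3 kcal/mol between the gas phase and the conductor-like model of acetonitrile; the methyl member's shifts by +4.7 kcal/mol; the difference reads +6.0 kcal/mol in the gas phase and +5.4 kcal/mol in the conductor-like model of acetonitrile and so changes by 0.6 kcal/mol.

Within the class (300 counted pairs from 222 reactions), the median sizes are 6.1 kcal/mol for the shift of a reaction energy and 1.0 kcal/mol for the change of a difference; in eight pairs out of ten the change stays at 1.8 kcal/mol or less; a lower member is named in the gas phase in 235 pairs; in the conductor-like model of acetonitrile that member stays lower in 204, gives way in 1, and the call is too close in 30; the pairs counted for the class include this pair.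

In the case of one more pair from this class, the difference in the gas phase is kept as the estimate in the conductor-like model of acetonitrile, with 1.8 kcal/mol either way covering eight cases out of ten; in 204 of the 235 ranked pairs the lower member stays the same; for a single reaction energy the median shift is 6.1 kcal/mol: at least twice a difference's 1.0 kcal/mol; the 1.8 kcal/mol reflects how the differences scatter, not how accurate the continuum model is.

This pair: a change of 0.6 kcal/mol in the difference, within the 1.8 kcal/mol that covers eight pairs in ten; in the gas phase as in the conductor-like model of acetonitrile, the lower reaction energy belongs to the trifluoromethoxy member.

How often such an estimate holds was counted on some computed cases of the class; for further cases it may hold less often.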